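Which bonds have to be made and broken, named atom by atom, in `Fc1c(F)c(F)c([N+:4]([CH-:8][CH:1]=[CH2:5])=[CH2:9])c(F)c1F>>Fc1c(F)c(F)c([N:4]2[CH:8]=[CH:1][CH2:5][CH2:9]2)c(F)c1F`?

The step drawn here, read from left to right, is a 1,5-electrocyclisation of a C-vinyl azomethine ylide.

One bond forms, C9-C5, and it joins the two methylene ends of the reactant. No bond breaks outright. N4-C9 drops to a single bond. C1-C5 drops to a single bond. C8-C1 rises to a double bond.

What is the molecule on the left? It is an open chain of five non-hydrogen atoms, running C9, N4, C8, C1, C5. The drawing puts a formal plus charge on N4 and a formal minus charge on C8, and the molecule as a whole is neutral. The vinyl group named in the class consists of C1 and C5, and it stands on C8.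

What is the molecule on the right? It is a neutral five-membered ring of N4, C8, C1, C5 and C9, a cyclic enamine, and no atom in it bears a formal charge. C5 and C9 are its two methylene carbons, side by side.

What sits at the reacting atoms? C9 and C5 each carry two hydrogen atoms, and C8 and C1 each carry one. N4 carries a pentafluorophenyl group, a benzene ring with a fluorine atom at each of its five free positions, and no substituent other than hydrogen stands on any of the four carbons of the chain.

A reaction energy here is the product side's energy less the reactant side's, taken between the reactant and the product, each at its lowest located minimum; the class is one in which one molecule becomes another; a single level serves throughout, B3LYP-D3(BJ)/def2-SVP in the gas phase, for geometries and harmonic frequencies too.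

The correction of this step is +2.2 kcal/mol: its reaction energy is -45.3 kcal/mol in electronic energy and -43.1 kcal/mol with zero-point energy.

Every vibration keeps some energy even at absolute zero, its zero-point energy; the number of molecules stays the same, so no free motion is traded for vibration: the correction comes from vibrations that have grown stiffer or softer.

Leaving the class aside and counting all 14,077 computed steps in which one molecule becomes another, none larger than 26 non-hydrogen atoms, the middle one of the corrections is 0.0 kcal/mol; four in five stay between -0.9 kcal/mol and +1.8 kcal/mol; a step of an unknown class can go by its electronic reaction energy alone, give or take 1.8 kcal/mol.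

Set apart as this class, 124 counted steps show a median correction of +2.1 kcal/mol, with +1.8 kcal/mol to +2.5 kcal/mol for four in five; this step lies inside that range.

The finer rule puts the reaction energy with zero-point energy of a further step of the class at its electronic reaction energy plus 2.1 kcal/mol, margin 0.4 kcal/mol (how far that range reaches from its median); the margins told here describe the correction's spread, not the reaction energy's accuracy.

This step by the coarser rule: -45.3 kcal/mol unchanged, against -43.1 kcal/mol from the calculation, a gap of 2.2 kcal/mol, outside that rule's margin of 1.8 kcal/mol.

The class's rule on this step: -45.3 kcal/mol plus 2.1 kcal/mol gives -43.2 kcal/mol, 0.1 kcal/mol from the computed -43.1 kcal/mol, inside the class's margin of 0.4 kcal/mol; here the class's rule comes nearer.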